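`CC(C)C[C:1]1([Se@:7](C)=[O:9])CC[CH2:6]1`

The reactant is a cyclobutane with two substituents on one ring carbon. C1 bears an isobutyl group and a selenium atom, Se7, while the neighbouring ring carbon, C6, bears two hydrogens, one of them H6. Se7 is a stereocentre; it carries a methyl group and O9, and the selenium-oxygen bond is drawn double. The reaction as drawn is `CC(C)C[C:1]1([Se@:7](C)=[O:9])CC[CH2:6]1>>CC(C)C[C:1]1=[CH:6]CC1.C[Se:7][OH:9]`. As drawn, from left to right, this step is a selenoxide syn elimination. One bond forms and two break at the named atoms. H6-O9 forms, H6-C6 breaks, and C1-Se7 breaks, which detaches the selenium group from the ring. C1-C6 rises to a double bond. The hydrocarbon product `CC(C)C[C:1]1=[CH:6]CC1` is a cyclobutene, and what is new in it is this ring double bond, with one hydrogen left on C6. The selenium product `C[Se:7][OH:9]` has a new hydroxyl group, O9 bearing the former H6, and its selenium-oxygen bond is drawn single. Geometries from B3LYP-D3(BJ)/def2-SVP; on them electronic energies in the gas phase, barriers from the reactant at its lowest located minimum. From B3LYP-D3(BJ)/def2-SVP to ωB97M-V/def2-TZVP this step's barrier goes from 20.0 kcal/mol to 29.5 kcal/mol: by +9.5 kcal/mol. In its class 151 steps are computed alike, median move +7.8 kcal/mol; the middle eight tenths reach from +6.2 kcal/mol to +9.4 kcal/mol: this step lies over the upper end of that span. The barrier at ωB97M-V/def2-TZVP of a next step computed alike is estimated by its barrier at B3LYP-D3(BJ)/def2-SVP with the class's median added, give or take 1.6 kcal/mol: in eight of ten cases or more a counted step stayed within the allowance. By themselves this step's two barriers differ by 9.5 kcal/mol; after the median is added the sum, 27.8 kcal/mol, stands 1.7 kcal/mol away, outside the allowance. This step is itself among the 151 steps counted.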